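What sits on the reacting atoms in `C[C:7]#[N+:9][CH2-:4].C[C:3]#[C:8]Br>>C[C:7]1=[N:9][CH2:4][C:3](C)=[C:8]1Br`? In the first molecule on the left, C7 carries a methyl group and a triple bond to N9, which bears the positive charge. N9 also holds C4, a methylene end with the negative charge. In the second molecule, C3 carries a methyl group, C8 carries a bromine atom, and a triple bond joins the two.

As drawn, from left to right, this step is a 1,3-dipolar cycloaddition of a nitrile ylide to an alkyne.

Which bonds are new on the product side? C7-C8 forms, and C4-C3 forms. The product is a five-membered ring with one nitrogen atom.

Which bonds are gone? No pair of bonded atoms comes apart. The triple bonds are gone as triple bonds: C8-C3 is a double bond in the product, and so is the carbon-nitrogen bond of the ylide. The product carries neither formal charge.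

Electronic energies in the gas phase are used throughout; reaction energies are differences between the separate, relaxed molecules of the two sides; the geometries come from B3LYP-D3(BJ)/def2-SVP and stay the same at both levels.

This step's reaction energy is -97.9 kcal/mol at M06-2X/def2-TZVP and -103.4 kcal/mol at ωB97M-V/def2-TZVP, a shift of -5.5 kcal/mol.

Among the 296 steps counted for this class, the shift has its median at -4.8 kcal/mol; -5.7 kcal/mol to -4.2 kcal/mol holds eight of ten; this step, one of those counted, lies inside that span.

Given a further step of the class, take 4.8 kcal/mol off the value at M06-2X/def2-TZVP, and the result estimates that step's reaction energy at ωB97M-V/def2-TZVP, with a margin of 0.9 kcal/mol, that span's farthest reach from its median; that margin is on the change of level alone.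

This step by the rule: -97.9 kcal/mol less 4.8 kcal/mol comes to -102.7 kcal/mol; the calculation at ωB97M-V/def2-TZVP has -103.4 kcal/mol; the two values lie 0.7 kcal/mol apart, inside the margin.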